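`C[N:7]=[N+:1]=[N-:6].NC(=O)[CH:2]=[CH2:5]`

Look at the two reactions as drawn. The partner `[CH2:5]=[CH:2]C(N)=O` is common to both: its C2 carries the amide group, and C5 is the methylene end. The other partner is a chain of three nitrogens, N7, N1 and N6, and that is where the one change sits. N7 bears a methyl group in `C[N:7]=[N+:1]=[N-:6]` and a 3-chlorophenyl group in `[N-:6]=[N+:1]=[N:7]c1cccc(Cl)c1`. Where is the varied group relative to the reacting atoms? Directly on one of them. N7-C5 forms, N6-C2 forms, and a ring of five atoms closes, while C5-C2 and N7-N1 each drop to a single bond. N7 gains a bond, then, and the group stands on that very atom.

That leaves you two questions. What happens to the barrier when one group replaces the other? And what happens to each new bond?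

Take the barrier now. Energies are given in electronic energy at ωB97M-V/def2-TZVP//B3LYP-D3(BJ)/def2-SVP in the gas phase, unless something else is named, and a barrier is counted from the separated molecules. Across the pair, from the methyl member to the 3-chlorophenyl member the barrier in electronic energy above the separated molecules at ωB97M-V/def2-TZVP//B3LYP-D3(BJ)/def2-SVP in the gas phase goes up by 1.9 kcal/mol, from 14.2 kcal/mol to 16.1 kcal/mol.

Next come the transition states. The charges are IAO charges and the bond orders are of Wiberg's kind, in the IAO basis, at B3LYP-D3(BJ)/def2-SVP. What about N7-C5, the new bond at the atom that carries the changed group? N7-C5 at the transition state of the 3-chlorophenyl member, 2.09 Å, is longer than that bond at the transition state of the methyl member, 2.05 Å. And N6-C2, at the other end of the chain? N6-C2 at the transition state of the 3-chlorophenyl member, 2.21 Å, is shorter than that bond at the transition state of the methyl member, 2.27 Å.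

Now set the two new bonds of each member side by side. N6-C2 at the transition state of the methyl member, 2.27 Å, is longer than N7-C5, 2.05 Å. N7-C5 at the transition state of the 3-chlorophenyl member, 2.09 Å, is shorter than N6-C2, 2.21 Å. As for how far each has come, N7-C5 and N6-C2 are about equally far along at the transition state of the 3-chlorophenyl member. Where do these saddle points stand on the path? The transition state is early in both members.

What of the four atoms that make the new bonds? The two members are about the same in the charge on N7, the charge on N6, the charge on C5 and the charge on C2, all at the transition state.

And where does the step end, once the ring has closed? The reaction energy in electronic energy between the separate, relaxed molecules of the two sides at ωB97M-V/def2-TZVP//B3LYP-D3(BJ)/def2-SVP in the gas phase for the methyl member, -33.7 kcal/mol, and that for the 3-chlorophenyl member, -33.2 kcal/mol, are about the same.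

How does the pair stand at the level that supplied the geometries? The barrier in electronic energy above the separated molecules at B3LYP-D3(BJ)/def2-SVP in the gas phase for the 3-chlorophenyl member, 10.1 kcal/mol, is higher than that for the methyl member, 9.0 kcal/mol.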